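How high is the barrier of this step, and which of its several numbers should I quote?

Begin with the drawing, `CC/[C:8](=[CH:5]\CCC[CH:3]=[CH2:2])[CH:6]=[CH2:4]>>CC[C:8]1=[CH:6][CH2:4][CH2:2][C@@H:3]2CCC[C@@H:5]21`. C8 carries an ethyl group and stands between C5 and C6. C5 carries a chain of three methylene groups, and that chain ends at C3. C2 and C4 are methylene ends, C2 double-bonded to C3 and C4 double-bonded to C6. Two bonds form, C5-C3 and C4-C2. C8-C6 rises to a double bond, and C5-C8, C6-C4 and C3-C2 each drop to a single bond. The product has a six-membered ring fused to a five-membered ring. The step drawn here, read from left to right, is an intramolecular Diels-Alder reaction. At the saddle point the ring fusion is cis.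

The forecaster reasoned that the unactivated alkene and the lone alkyl group on the diene would give the step no polarization to lower the barrier. The forecaster expected the diene to start in its extended conformation. It reasoned that the diene would have to fold into a compact shape. It expected the closing five-membered ring to add a cost beyond that of the intermolecular parent. It judged that the cis fusion would be the less costly one for a short tether. On the reaction energy, the forecaster reasoned that trading two pi bonds for two sigma bonds would be strongly downhill. It expected the new five-membered ring to take a little of that back. It thought that the ethyl group on the new trisubstituted alkene would stabilize the product slightly.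

Now to the height itself. The setting, unless another is named: electronic energy, ωB97M-V/def2-TZVP//B3LYP-D3(BJ)/def2-SVP, the gas phase, with a barrier measured from the reactant at its lowest located minimum. The calculation finds a 29.2 kcal/mol barrier in electronic energy above the reactant at its lowest located minimum at ωB97M-V/def2-TZVP//B3LYP-D3(BJ)/def2-SVP in the gas phase. The blind forecast of 27.0 kcal/mol for the barrier in electronic energy above the reactant at its lowest located minimum at ωB97M-V/def2-TZVP//B3LYP-D3(BJ)/def2-SVP in the gas phase turned out 2.2 kcal/mol too low.

That is the bare electronic figure, and the other kinds of energy stand beside it. Zero-point energy is the vibrational energy that a molecule keeps even in its lowest vibrational state. With that term in place comes a 29.7 kcal/mol barrier in electronic energy with zero-point energy above the reactant at its lowest located minimum at ωB97M-V/def2-TZVP//B3LYP-D3(BJ)/def2-SVP in the gas phase. Enthalpy comes next, with a 28.5 kcal/mol barrier in enthalpy above the reactant at its lowest located minimum at ωB97M-V/def2-TZVP//B3LYP-D3(BJ)/def2-SVP in the gas phase. Free energy brings a 31.9 kcal/mol barrier in free energy (harmonic, 1 atm) above the reactant at its lowest located minimum at ωB97M-V/def2-TZVP//B3LYP-D3(BJ)/def2-SVP in the gas phase. For the low modes, the treatment after Grimme brings a 31.4 kcal/mol barrier in free energy (low modes after Grimme, 1 atm) above the reactant at its lowest located minimum at ωB97M-V/def2-TZVP//B3LYP-D3(BJ)/def2-SVP in the gas phase. A change of standard state brings a 31.9 kcal/mol barrier in free energy (harmonic, 1 M) above the reactant at its lowest located minimum at ωB97M-V/def2-TZVP//B3LYP-D3(BJ)/def2-SVP in the gas phase. The same change with the Grimme treatment brings a 31.4 kcal/mol barrier in free energy (low modes after Grimme, 1 M) above the reactant at its lowest located minimum at ωB97M-V/def2-TZVP//B3LYP-D3(BJ)/def2-SVP in the gas phase.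

Now to where the step leads. The path closes with a reaction energy that comes to -39.8 kcal/mol in electronic energy between the minima at the two ends of the path at B3LYP-D3(BJ)/def2-SVP in the gas phase. The step shows a reaction energy that comes to -42.4 kcal/mol in electronic energy between the minima at the two ends of the path at ωB97M-V/def2-TZVP//B3LYP-D3(BJ)/def2-SVP in the gas phase. It also has a reaction energy that comes to -38.7 kcal/mol in electronic energy between the reactant and the product, each at its lowest located minimum at ωB97M-V/def2-TZVP//B3LYP-D3(BJ)/def2-SVP in the gas phase. The blind forecast of -36.0 kcal/mol for the reaction energy in electronic energy between the reactant and the product, each at its lowest located minimum at ωB97M-V/def2-TZVP//B3LYP-D3(BJ)/def2-SVP in the gas phase turned out 2.7 kcal/mol too high.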